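Take the reaction as drawn, `C/[N+:4]([CH2-:1])=[CH:6]/[C:5](C)=O.CN(C)[CH:8]=[CH2:3]>>CN(C)[C@H:8]1[CH2:1][N:4](C)[C@H:6]([C:5](C)=O)[CH2:3]1`, and read the groups off it. What sits on the reacting atoms of the first partner? C1 is a bare methylene end with the formal negative charge, and it is bonded to N4, which carries a methyl group and the formal positive charge. C6, double-bonded to N4, carries one hydrogen and the carbonyl group of C5, and C5 bears a methyl group. And on the second partner? C8 carries the dimethylamino group, while C3 is a bare methylene end. Two new bonds form, C6-C3 and C1-C8, C3-C8 and N4-C6 each drop to a single bond, and a five-membered ring closes. As drawn, from left to right, this step is a 1,3-dipolar cycloaddition of an azomethine ylide to an alkene.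

The saddle point here has the shape endo, with the carbonyl group of C5 s-cis to the reacting N4-C6 double bond. It and the minima on both sides were optimised at B3LYP-D3(BJ)/def2-SVP, and every other level is a single point on those geometries. How high is the barrier for this step? How much does that number differ from level to level? And how much energy separates the two sides?

Let me fix the convention for you: energies are given in electronic energy at B3LYP-D3(BJ)/def2-SVP in the gas phase and a barrier is counted from the separated molecules, unless something else is named.

Now for the differences, one level at a time. With B3LYP-D3(BJ)/def2-SVP as the reference, B3LYP/6-31G(d)//B3LYP-D3(BJ)/def2-SVP gives a barrier, counted from the separated molecules, that is 8.6 kcal/mol higher, in electronic energy in the gas phase. Next, with B3LYP-D3(BJ)/def2-SVP as the reference, M06-2X/6-311+G(d,p)//B3LYP-D3(BJ)/def2-SVP gives a barrier, counted from the separated molecules, that is 1.7 kcal/mol higher, in electronic energy in the gas phase. Then, with B3LYP-D3(BJ)/def2-SVP as the reference, M06-2X/6-31G(d)//B3LYP-D3(BJ)/def2-SVP moves the barrier, counted from the separated molecules, by no more than 0.8 kcal/mol, in electronic energy in the gas phase: the two values count as about the same. Take one more: with B3LYP-D3(BJ)/def2-SVP as the reference, M06-2X/def2-TZVP//B3LYP-D3(BJ)/def2-SVP gives a barrier, counted from the separated molecules, that is 3.8 kcal/mol higher, in electronic energy in the gas phase. For the last level, with B3LYP-D3(BJ)/def2-SVP as the reference, ωB97X-D/def2-SVP//B3LYP-D3(BJ)/def2-SVP gives a barrier, counted from the separated molecules, that is 1.6 kcal/mol higher, in electronic energy in the gas phase.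

And the barriers themselves? On the geometries optimised at B3LYP-D3(BJ)/def2-SVP, the saddle point's and those of the minima on both sides, the barrier in electronic energy above the separated molecules in the gas phase comes to 9.3 kcal/mol at B3LYP-D3(BJ)/def2-SVP, 17.9 kcal/mol at B3LYP/6-31G(d), 11.0 kcal/mol at M06-2X/6-311+G(d,p), 8.5 kcal/mol at M06-2X/6-31G(d), 13.1 kcal/mol at M06-2X/def2-TZVP and 10.9 kcal/mol at ωB97X-D/def2-SVP.

Now turn to the far end of the path, the product against the two starting molecules. You begin with a reaction energy that comes to -43.3 kcal/mol between the separate, relaxed molecules of the two sides, in electronic energy at B3LYP-D3(BJ)/def2-SVP in the gas phase. Beside it stands a reaction energy that comes to -38.1 kcal/mol between the separate, relaxed molecules of the two sides, in electronic energy at B3LYP/6-31G(d)//B3LYP-D3(BJ)/def2-SVP in the gas phase. Next comes a reaction energy that comes to -49.0 kcal/mol between the separate, relaxed molecules of the two sides, in electronic energy at M06-2X/6-311+G(d,p)//B3LYP-D3(BJ)/def2-SVP in the gas phase. Then you read a reaction energy that comes to -55.2 kcal/mol between the separate, relaxed molecules of the two sides, in electronic energy at M06-2X/6-31G(d)//B3LYP-D3(BJ)/def2-SVP in the gas phase. The calculation also arrives at a reaction energy that comes to -46.1 kcal/mol between the separate, relaxed molecules of the two sides, in electronic energy at M06-2X/def2-TZVP//B3LYP-D3(BJ)/def2-SVP in the gas phase. And the final value for you to note is a reaction energy that comes to -53.9 kcal/mol between the separate, relaxed molecules of the two sides, in electronic energy at ωB97X-D/def2-SVP//B3LYP-D3(BJ)/def2-SVP in the gas phase.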